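When one hydrogen moves from a methyl group to the methylene end of an ylide, how far has each of its two bonds come at the transition state? Take the drawing and keep it in front of you: `C[N+:1](=[CH2:3])[CH-:7]/[C:10](C)=[C:2](/c1ccco1)[CH3:8]>>C[N:1]([CH3:3])/[CH:7]=[C:10](/C)[C:2](c1ccco1)=[CH2:8]`.

As drawn, from left to right, this step is a [1,6] shift of hydrogen from a methyl group, cis to the dipole on the far carbon of the vinyl group, to the methylene end of a vinyl azomethine ylide, giving an N-methyl-1-aminodiene.

Now read the reactant atom by atom. N1 carries the positive charge and a methyl group of its own, and it is double-bonded to the methylene carbon C3. Its other carbon neighbour is C7, which carries the negative charge and is joined to C10. C10 bears a methyl group and is double-bonded to C2. C2 holds the furan ring and the methyl carbon C8, and H8 sits on C8. What has to change? One bond forms, H8-C3, and one breaks, H8-C8. And the chain between them? Compare the two sides: N1-C3 drops to a single bond, C2-C10 drops to a single bond, C8-C2 rises to a double bond and C10-C7 rises to a double bond. The product carries no formal charges.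

What does H8 have to cross? You start from H8-C8 at 1.12 Å at the reactant end of the path and finish with H8-C3 at 1.11 Å at the product end of the path. The saddle point, with a single imaginary frequency of 962i cm-1, has lengths of 1.49 Å for H8-C3 and 1.29 Å for H8-C8 at the transition state.

Now turn to bond orders. By bond order is meant the Wiberg bond order in the IAO basis, by charge the IAO charge, at B3LYP-D3(BJ)/def2-SVP. You read a bond order of 0.37 for H8-C3 at the transition state and a bond order of 0.56 for H8-C8. Which of the two has come further? At the transition state, H8-C8 and H8-C3 are about equally far along. In figures, H8-C3 has made 36% of its change in bond order at the transition state, and H8-C8 has made 37% of its change in bond order. And the chain? There the calculation has a bond order of 1.22 for N1-C3 and a bond order of 1.43 for C10-C7.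

Where does that put the saddle point between reactant and product? This is an early transition state, and along the path the bonds change in one stage.

Does H8 pick up charge on its way across? The calculation has H8 with a charge of 0.13 e at the reactant end of the path and H8 with a charge of 0.13 e at the transition state.

How high is the climb? Here the level is ωB97M-V/def2-TZVP//B3LYP-D3(BJ)/def2-SVP in the gas phase, energies are told in electronic energy and a barrier is measured from the minimum at the reactant end of the path, save where something else is named. For H8 the climb comes out as a 5.8 kcal/mol barrier above the minimum at the reactant end of the path, in electronic energy at ωB97M-V/def2-TZVP//B3LYP-D3(BJ)/def2-SVP in the gas phase. And where does the step end? It closes with a reaction energy that comes to -24.7 kcal/mol between the minima at the two ends of the path, in electronic energy at ωB97M-V/def2-TZVP//B3LYP-D3(BJ)/def2-SVP in the gas phase.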